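In `C[C:7](F)=[C:4]=O.COC(=O)OC[CH:8]=[O:9]>>COC(=O)OC[C@H:8]1[C@:7](C)(F)[C:4](=O)[O:9]1`, which bonds have to be made, which double bonds have to be given up, and what stands at C7, C4, C8 and O9?

As drawn, from left to right, this step is a [2+2] cycloaddition of a ketene with a carbonyl compound to a beta-lactone.

Two bonds have to be made: C7-C8 forms and C4-O9 forms. Two double bonds are given up as such: C7-C4 drops to a single bond, and C8-O9 drops to a single bond.

The ketene `C[C:7](F)=[C:4]=O` brings C7 and C4. C7 bears a methyl group and a fluorine atom and is doubly bonded to C4. C4 has two double bonds, one to C7 and one to its own oxygen, and it bears no further group.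

The aldehyde `COC(=O)OC[CH:8]=[O:9]` brings C8 and O9. C8 bears one hydrogen and a methylene group and is doubly bonded to O9, which bears nothing else. The methylene group leads through an oxygen atom to a methyl carbonate group, and no bond in that chain changes in this step.

What is new in the product `COC(=O)OC[C@@H:8]1[O:9][C:4](=O)[C@@:7]1(C)F` is a four-membered ring of C7, C8, O9 and C4. C4 now bears O9, C7 and its carbonyl oxygen. C7 bears the methyl group, the fluorine atom, C4 and C8. C8 bears its hydrogen, the methylene group, C7 and O9. C7 and C8 are drawn as stereocentres, each with a set configuration.

Counted from the separated molecules; in this class two molecules meet at the saddle point; all at B3LYP-D3(BJ)/def2-SVP in the gas phase, the geometries and harmonic frequencies too.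

Zero-point energy is what a molecule's vibrations keep at absolute zero; a barrier takes in its change from starting point to saddle point.

14.2 kcal/mol in electronic energy, 15.0 kcal/mol with zero-point energy: a correction of +0.8 kcal/mol.

380 reactions counted for the class: a median correction of +1.6 kcal/mol, four in five between +1.2 kcal/mol and +1.9 kcal/mol.

Adding 1.6 kcal/mol to the electronic barrier of each of these reactions gave the one with zero-point energy to within 0.4 kcal/mol in at least four cases in five: the margin to keep.

14.2 kcal/mol plus 1.6 kcal/mol makes 15.8 kcal/mol; computed: 15.0 kcal/mol; the gap, 0.8 kcal/mol, lies outside the margin.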